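`C=[C:7]([C:6](O)=[O:4])[C:8](N)=O`

Question: how high is the barrier for the shift of the carbamoyl carbon C8 from C7 to O4 in `C=C(C(N)=O)C(=O)O`, and what does the transition state look like?

The forecaster could see the two drawn structures, the list of bonds that change, and the method that was going to be applied. It could see no energy, no distance and no bond order. The labelled reaction is `C=[C:7]([C:6](O)=[O:4])[C:8](N)=O>>C=[C:7]=[C:6](O)[O:4][C:8](N)=O`. In the reactant, C7 carries a methylene group, the carboxyl carbon C6 and the carbamoyl carbon C8. O4 is the doubly bonded oxygen on C6. In the product `C=[C:7]=[C:6](O)[O:4][C:8](N)=O`, C8 sits on O4. C8-O4 forms and C8-C7 breaks. C6-C7 rises to a double bond, and C6-O4 drops to a single bond. The four reacting atoms C7, C6, O4 and C8 make up a four-membered ring at the transition state, and no bond to hydrogen changes.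

From these structures the forecaster reasoned toward the barrier as follows. It thought that an acyl migration across four centres would be costly in itself. The forecaster judged O4 to be a poor nucleophile toward C8, and it thought that the amino group on C8 would deactivate that carbon further. The forecaster held that the carbon-carbon bond to be given up would be a strong one. It reasoned that the allene product should lie above the conjugated acid in energy, so the new carbon-oxygen bond would repay only part of the cost. On the geometry, the forecaster argued that a product lying above the reactant should give a transition state that looks like the product. It expected C8-C7 to be stretched well beyond a bond. The forecaster thought that C8-O4 would already be rather short, since it pictured a four-membered arrangement in which the migrating carbon could stray from neither terminus.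

Now the calculation, geometry first. The reactant minimum has a C8-C7 distance of 1.52 Å at the reactant end of the path. The saddle point shows C8-O4 at 1.69 Å and C8-C7 at 2.14 Å at the transition state, and the new bond settles at a C8-O4 distance of 1.39 Å at the product end of the path. For the electronic side, charges are IAO charges and bond orders are Wiberg bond orders in the IAO basis, at B3LYP-D3(BJ)/def2-SVP. The calculation gives C8-O4 with a bond order of 0.51 at the transition state and C8-C7 with a bond order of 0.33. The two bonds inside the ring that stay connected appear as C6-C7 with a bond order of 1.28 and C6-O4 with a bond order of 1.31. Averaged, the two forming and breaking bonds have made 60% of their change in bond order on average. The migrating carbon goes from C8 with a charge of 0.42 e at the reactant end of the path to C8 with a charge of 0.54 e at the transition state. As for the course of the path, the path has a single stage.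

For the energies, what follows is electronic energy at ωB97M-V/def2-TZVP on geometries from B3LYP-D3(BJ)/def2-SVP in the gas phase wherever nothing else is named, with each barrier counted from the minimum at the reactant end of the path. The calculation gives an 81.9 kcal/mol barrier in electronic energy above the minimum at the reactant end of the path at ωB97M-V/def2-TZVP//B3LYP-D3(BJ)/def2-SVP in the gas phase. Across the whole step it gives a reaction energy of 47.2 kcal/mol in electronic energy between the minima at the two ends of the path at ωB97M-V/def2-TZVP//B3LYP-D3(BJ)/def2-SVP in the gas phase.

The verdicts, item by item. On the energy, the blind forecast of 50.0 kcal/mol for the barrier in electronic energy above the minimum at the reactant end of the path at ωB97M-V/def2-TZVP//B3LYP-D3(BJ)/def2-SVP in the gas phase came out 31.9 kcal/mol too low. On the place of the saddle point along the path, the blind forecast that the transition state would be late holds: the transition state is late. On the forming bond, the blind forecast of 1.85 Å for C8-O4 at the transition state came out 0.16 Å too long. On the breaking bond, the forecast of 2.05 Å for C8-C7 came out 0.09 Å too short, which counts as a hit.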